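Start with what the drawing itself carries: `C[Si](C)(C)[C:7]#[N+:4][O-:5].Cl[CH:9]=[CH2:3]>>C[Si](C)(C)[C:7]1=[N:4][O:5][C@@H:9](Cl)[CH2:3]1`. A trimethylsilyl group sits on C7, a chlorine sits on C9, and C3 is a methylene end. C7 is bonded to N4, which carries O5. The step drawn here, read from left to right, is a 1,3-dipolar cycloaddition of a nitrile oxide to an alkene. Partner A is `C[Si](C)(C)[C:7]#[N+:4][O-:5]`, which bears N4, O5 and C7, and partner B is `[CH2:3]=[CH:9]Cl`, which bears C3 and C9.

What has to change? C7-C3 and O5-C9 form, C7-N4 drops from a triple to a double bond, and C3-C9 drops to a single bond. The product holds a ring of five atoms: C7, N4, O5, C9 and C3.

What may be claimed before any calculation? The forecaster judged that the chlorine would disturb the alkene only mildly and that the silyl group would add a small cost. The barrier should then lie close to that of a plain terminal alkene. The forecaster expected C7-C3 to be ahead of O5-C9 at the transition state because C7 should be the more reactive end of the dipole and C3 the more accessible end of the alkene. It reasoned that O5-C9 would be the longer of the two partly because the chlorine on C9 should lengthen that approach.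

A sceptic asks for the geometry next. The optimised structure has lengths of 2.09 Å for C7-C3 and 2.28 Å for O5-C9 at the transition state. The forecast of 2.20 Å for C7-C3 was 0.11 Å too long, which counts as a hit. The forecast of 2.45 Å for O5-C9 was 0.17 Å too long.

How much bond exists at those distances? The bond orders are of Wiberg's kind, in the IAO basis and the charges are IAO charges, at B3LYP-D3(BJ)/def2-SVP. The calculation assigns a bond order of 0.39 for C7-C3 at the transition state and a bond order of 0.25 for O5-C9. And how far has each bond come? C7-C3 has made 39% of its change in bond order, and O5-C9 has made 24% of its change in bond order. Where, then, does the saddle point lie on the path? On average the two forming bonds stand at 32% of their change in bond order, and the saddle point is early.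

Is there a sequence to the bonding? Along the path O5-C9 lags behind C7-C3, and along the path the bonds change in one stage. As to the standing of the two bonds at the saddle point, the blind forecast that C7-C3 would be further along than O5-C9 at the transition state has the numbers leaning in its favour: they put C7-C3 ahead, though not by enough on every measure for a firm call.

How high is the barrier? Energies are given in electronic energy at ωB97M-V/def2-TZVP//B3LYP-D3(BJ)/def2-SVP in the gas phase and a barrier is counted from the separated molecules, unless something else is named. The climb comes out as a 19.9 kcal/mol barrier at ωB97M-V/def2-TZVP//B3LYP-D3(BJ)/def2-SVP in the gas phase, in electronic energy, above the separated molecules. The blind forecast of 13.5 kcal/mol for the barrier in electronic energy above the separated molecules at ωB97M-V/def2-TZVP//B3LYP-D3(BJ)/def2-SVP in the gas phase was 6.4 kcal/mol too low.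

What does it cost to bend each partner into shape, and what is paid back? The electronic distortion energy of partner B at B3LYP-D3(BJ)/def2-SVP in the gas phase, 6.4 kcal/mol, is smaller than that of partner A, 24.9 kcal/mol. The 24.9 kcal/mol of electronic energy to distort partner A, the 6.4 kcal/mol of electronic energy to distort partner B and the electronic interaction energy of -16.1 kcal/mol between them add up to the barrier of 15.2 kcal/mol in electronic energy above the separated molecules at B3LYP-D3(BJ)/def2-SVP in the gas phase.

Does charge pass between the partners on the way up? Partner A has taken up 0.03 e of charge at the transition state, and partner B has given up 0.03 e of charge at the transition state.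

Where does the step end? It closes with a reaction energy of -37.8 kcal/mol at ωB97M-V/def2-TZVP//B3LYP-D3(BJ)/def2-SVP in the gas phase, in electronic energy, between the separate, relaxed molecules of the two sides.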